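`FC(F)(F)/[CH:7]=[CH:5]/[O:8][CH2:3][C:4]#[CH:1]>>FC(F)(F)[C@H:7]([CH:1]=[C:4]=[CH2:3])[CH:5]=[O:8]`

`CCOC(=O)/[CH:7]=[CH:5]/[O:8][CH2:3][C:4]#[CH:1]>>CCOC(=O)[C@H:7]([CH:1]=[C:4]=[CH2:3])[CH:5]=[O:8]`

Each of the two reactions drawn here, read from left to right, is a propargyl Claisen-type [3,3]-sigmatropic rearrangement to an allene.

Both substrates carry the same working part: a propargyl unit, C1, C4 and C3, whose methylene carbon C3 is tied through the ether oxygen O8 to a trans alkene, C5 and C7. C1 is the alkyne end that bears a hydrogen, and C5 is the alkene carbon on oxygen. The trifluoromethyl member and the ethoxycarbonyl member make and break the same bonds: C7-C1 forms and O8-C3 breaks. At the transition state the reacting atoms form a ring of six atoms. Other bonds on that ring shift as well: C5-O8 rises to a double bond, C7-C5 drops to a single bond, C3-C4 rises to a double bond, and C4-C1 goes from triple to double. The one change between the substrates is the group on C7: a trifluoromethyl group in the trifluoromethyl member, an ethoxycarbonyl group in the ethoxycarbonyl member. That group sits directly on an atom that gains a bond. Each product is an aldehyde, C5 and O8, joined to an allene, C1, C4 and C3. Both hang on C7, which also keeps its hydrogen and its group and is a stereocentre as drawn.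

No structure is optimised anew for the other kind of energy: geometries and harmonic frequencies are those of B3LYP-D3(BJ)/def2-SVP; a barrier means, for both members, the height above the reactant at its lowest located minimum; no lower barrier is named where the two lie within 1.0 kcal/mol; the numbers compared are barriers at B3LYP-D3(BJ)/def2-SVP in the gas phase; a free energy here means 298.15 K and an ideal gas at 1 atm for every molecule. The barriers in electronic energy are 28.1 kcal/mol for the trifluoromethyl member and 30.2 kcal/mol for the ethoxycarbonyl member; the trifluoromethyl member's is the lower by 2.1 kcal/mol. In free energy, the trifluoromethyl member has a barrier of 27.0 kcal/mol and the ethoxycarbonyl member one of 28.4 kcal/mol, a gap of 1.4 kcal/mol with the trifluoromethyl member as the lower. From electronic energy to free energy the trifluoromethyl member's barrier moves by -1.1 kcal/mol and the ethoxycarbonyl member's by -1.8 kcal/mol; the gap between the two, counted as the ethoxycarbonyl member's barrier less the trifluoromethyl member's, changes from +2.1 kcal/mol to +1.4 kcal/mol, by 0.7 kcal/mol. Across 79 counted pairs of 54 reactions in this class, the same change of the kind of energy moves a barrier by 1.0 kcal/mol in the median and a pair's gap by 0.5 kcal/mol, sizes without sign; eight of ten gaps move by 1.0 kcal/mol or less; among the 64 pairs with a called gap in electronic energy the order is the same in free energy for 62, the other way round for none and too close to call for 2; the count holds this pair too. For a further pair of this class, carry the gap over from electronic energy to free energy unchanged and allow 1.0 kcal/mol, which covers eight cases of ten; the barriers themselves move at least twice as far: 1.0 kcal/mol in the median against 0.5 kcal/mol; none of these numbers says how accurate the harmonic treatment is. This pair's gap moves by 0.7 kcal/mol, within the 1.0 kcal/mol that eight of ten keep; the trifluoromethyl member has the lower barrier in electronic energy and in free energy alike: the order holds.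

How often such an estimate holds was counted on some computed cases of the class; for further cases it may hold less often.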